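`CO/[CH:3]=[CH:2]\[CH:7]=[CH2:5].N#C[CH:4]=[CH2:6]`

If a formyl group takes the place of the cyano group on C4, what happens to the barrier and the transition state of this cycloaddition?

Let us begin with what the drawings show. The diene `[CH2:5]=[CH:7]/[CH:2]=[CH:3]\OC` is the same in both members, with its methoxy group on C3, one of its two end atoms; C5 is the other. The partner is `[CH2:6]=[CH:4]C#N` in the cyano member and `[CH2:6]=[CH:4]C=O` in the formyl member. Two bonds form, C3-C4 and C5-C6, and the reacting atoms make a ring of six atoms. The varied group therefore sits directly on C4, an atom that gains a bond.

The forecaster reasoned that the whole difference would have to come from this group. It thought a formyl group would activate the alkene more strongly than a cyano group, since its carbonyl would lower the accepting orbital more effectively. It reasoned that the endo arrangement would give the formyl carbonyl extra overlap with the diene, and that the linear cyano group would gain little from it. The forecaster expected the formyl member to have the lower barrier, and it guessed a figure for the gap.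

What follows is electronic energy at ωB97M-V/def2-TZVP on geometries from B3LYP-D3(BJ)/def2-SVP in the gas phase wherever nothing else is named, with each barrier counted from the separated molecules. On the two barriers, the blind forecast that the formyl member would have the lower barrier holds: the barrier in electronic energy above the separated molecules at ωB97M-V/def2-TZVP//B3LYP-D3(BJ)/def2-SVP in the gas phase for the cyano member, 20.3 kcal/mol, is higher than that for the formyl member, 18.2 kcal/mol. The blind forecast of 2.5 kcal/mol for the gap by which the formyl member would lie below the other, both barriers taken in electronic energy above the separated molecules at ωB97M-V/def2-TZVP//B3LYP-D3(BJ)/def2-SVP in the gas phase, came out 0.4 kcal/mol too large, which counts as a hit. Read as one step from the formyl member to the cyano member, the barrier in electronic energy above the separated molecules at ωB97M-V/def2-TZVP//B3LYP-D3(BJ)/def2-SVP in the gas phase of the cyano member lies 2.1 kcal/mol above that of the formyl member. Beside this pair stands a second one: the barrier in electronic energy above the separated molecules at B3LYP-D3(BJ)/def2-SVP in the gas phase for the cyano member, 13.4 kcal/mol, is higher than that for the formyl member, 10.3 kcal/mol.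

Now we can look at the two transition states, one bond at a time. The bond orders are of Wiberg's kind, in the IAO basis, at B3LYP-D3(BJ)/def2-SVP. The varied group stands on C4. The bond to ask about next is C3-C4, the one that carries it. C3-C4 at the transition state of the cyano member, 2.47 Å, is shorter than that bond at the transition state of the formyl member, 2.75 Å, and the share of its change in bond order that C3-C4 has made at the transition state of the cyano member, 26%, is larger than that at the transition state of the formyl member, 16%.

The other new bond, C5-C6, reaches C6, the neighbour of C4. C5-C6 at the transition state of the cyano member, 2.06 Å, is longer than that bond at the transition state of the formyl member, 1.96 Å, while the share of its change in bond order that C5-C6 has made at the transition state of the formyl member, 52%, and that at the transition state of the cyano member, 48%, are about the same.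

Now set the two new bonds side by side within each member. C5-C6 is further along than C3-C4 at the transition state of the cyano member, and C5-C6 is further along than C3-C4 at the transition state of the formyl member. As for the place of the saddle point on the path, the transition state is early in both members.

At the end of the step stand the two ring products, `CO[C@H]1C=CCC[C@@H]1C#N` for the cyano member and `CO[C@@H]1C=CCC[C@H]1C=O` for the formyl member. The reaction energy in electronic energy between the separate, relaxed molecules of the two sides at ωB97M-V/def2-TZVP//B3LYP-D3(BJ)/def2-SVP in the gas phase for the formyl member, -42.2 kcal/mol, is higher than that for the cyano member, -45.1 kcal/mol.

And the C5-C6 distance at the transition state: does it go along with the barrier in this pair?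

In this pair the lower barrier in electronic energy above the separated molecules at ωB97M-V/def2-TZVP//B3LYP-D3(BJ)/def2-SVP in the gas phase goes with the shorter C5-C6 distance at the transition state.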